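Which bonds, named by their atom labels, have to be made and broken in `CC(=O)[N-:5][N+:8](C)=[CH2:3].C[C:7](C#N)=[CH2:4]>>CC(=O)[N:5]1[N:8](C)[CH2:3][C@@:7](C)(C#N)[CH2:4]1`, and what sits at the atoms that carry them?

As drawn, from left to right, this step is a 1,3-dipolar cycloaddition of an azomethine imine to an alkene.

Two bonds have to be made: C3-C7 and N5-C4. Nothing as drawn breaks outright: C3-N8 drops to a single bond, and C7-C4 drops to a single bond. No hydrogen moves in this step.

The molecule `[CH2:3]=[N+:8](C)[N-:5]C(C)=O` supplies three atoms in a row: C3, N8 and N5. C3 is a methylene end, double-bonded to N8. N8 carries the formal positive charge and a methyl group. N5, bonded to N8, carries the formal negative charge and an acetyl group, whose carbonyl carbon stands directly on N5.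

The alkene `[CH2:4]=[C:7](C)C#N`, methacrylonitrile, supplies two atoms, C4 and C7. C4 is a methylene end with no substituent. C7 carries a methyl group and a cyano group and has no hydrogen.

The two partners join end to end: the methylene end C3 bonds to the substituted alkene carbon C7, and N5 bonds to the methylene end C4. None of the bonds to the acetyl, methyl or cyano groups changes as drawn.

The product `CC(=O)[N:5]1[CH2:4][C@:7](C)(C#N)[CH2:3][N:8]1C` is a neutral five-membered ring of two adjacent nitrogens and three carbons. N5 now bears the acetyl group and N8 the methyl group, with both formal charges gone. C3 and C4 are ring methylenes, and C7 is a quaternary stereocentre bearing the methyl and cyano groups.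

Electronic energies in the gas phase, barriers from the separated molecules; both levels on geometries from B3LYP-D3(BJ)/def2-SVP.

-9.7 kcal/mol: by so much this step's barrier moves from B3LYP/def2-SVP, 13.0 kcal/mol, to B3LYP-D3(BJ)/def2-SVP, 3.3 kcal/mol.

In its class, 95 steps computed alike, the same change comes to -9.6 kcal/mol in the median and to between -10.3 kcal/mol and -8.2 kcal/mol in eight of ten: this step lies inside that span.

Add the class's median to a barrier at B3LYP/def2-SVP: in eight of ten or more of these steps the sum lay within 1.4 kcal/mol of the barrier at B3LYP-D3(BJ)/def2-SVP; on a next step of the class allow for as much.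

For this step the sum is 3.4 kcal/mol and the barrier at B3LYP-D3(BJ)/def2-SVP 3.3 kcal/mol: 0.1 kcal/mol apart, within the allowance; with nothing added the two barriers lie 9.7 kcal/mol apart; this step is one of the 95 steps counted.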